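The reaction as drawn is `C1CC1[N+:1](=[CH2:5])[O-:7].C[C:3]([N+](=O)[O-])=[CH2:2]>>C[C@:3]1([N+](=O)[O-])[CH2:5][N:1](C2CC2)[O:7][CH2:2]1`. In the nitrone, N1 carries a cyclopropyl group, a ring of three carbons, and a double bond to the methylene carbon C5. N1 bears a formal plus charge, and O7 on it bears a formal minus charge. In the alkene, the double bond joins the methylene end C2 to C3, and C3 carries a methyl group and a nitro group. The step drawn here, read from left to right, is a 1,3-dipolar cycloaddition of a nitrone to an alkene.

Which atoms of the two molecules meet? Two bonds form. C5-C3 forms between the methylene carbon of the nitrone and the alkene carbon that carries the methyl and nitro groups. O7-C2 forms between the oxygen of the nitrone and the methylene end of the alkene.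

What becomes of the two double bonds? C5-N1 drops to a single bond, and C3-C2 drops to a single bond. The cyclopropyl, methyl and nitro groups stay where they are drawn, on N1 and C3.

What shape do the reacting atoms take at the saddle point? They form a ring of five atoms, and the transition state is endo.

What is new in the product? It holds a new ring of five atoms, closed through N1 and O7. N1 and O7 bear no formal charge now. C3 bears the methyl group and the nitro group and is a stereocentre, drawn with one configuration. C5 and C2 are methylene carbons of the ring.

Both barriers are electronic energies in the gas phase, counted from the separated molecules, on geometries from B3LYP-D3(BJ)/def2-SVP. This step's barrier is 8.1 kcal/mol at M06-2X/def2-TZVP and 7.9 kcal/mol at ωB97M-V/def2-TZVP: it moves by -0.2 kcal/mol. In its class, 299 steps computed alike, the same change comes to -0.7 kcal/mol in the median and to between -1.3 kcal/mol and -0.2 kcal/mol in eight of ten: this step lies at the upper edge of that span. The barrier at M06-2X/def2-TZVP with the class's median added came within 0.6 kcal/mol of the barrier at ωB97M-V/def2-TZVP in eight of ten or more of these steps: allow for as much on a next step of the class. For this step the sum is 7.4 kcal/mol and the barrier at ωB97M-V/def2-TZVP 7.9 kcal/mol: 0.5 kcal/mol apart, within the allowance; with nothing added the two barriers lie 0.2 kcal/mol apart; this step is itself among the 299 steps counted.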